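Let us put the two starting molecules on the board, `C[C:6]1=[N+:7]([O-:9])CCC1` and `c1coc([C:5]#[CH:3])c1`, and ask what they can do to each other. The cyclic molecule has five ring atoms and a double bond between C6, which carries a methyl group, and N7, which carries a formal positive charge and the negatively charged O9. In the alkyne, a furan ring stands on C5, and the other end of the triple bond, C3, carries a hydrogen.

Now the fork. We can join C6 to C3 and O9 to C5, as drawn here: `C[C:6]1=[N+:7]([O-:9])CCC1.c1coc([C:5]#[CH:3])c1>>C[C@@:6]12CCC[N:7]1[O:9][C:5](c1ccco1)=[CH:3]2`. Or we can swap the alkyne ends, joining C6 to C5 and O9 to C3: `C[C:6]1=[N+:7]([O-:9])CCC1.c1coc([C:5]#[CH:3])c1>>C[C@:6]12CCC[N:7]1[O:9][CH:3]=[C:5]2c1ccco1`. We name each path by where the substituted carbon, C5, ends up: the substituted carbon at oxygen path and the substituted carbon at carbon path.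

Each path forms two new bonds, and the two paths have neither of them in common. On each path C6-N7 drops to a single bond, and the triple bond between C3 and C5 ends up as a double bond. Both products hold a new ring made of C6, N7, O9, C3 and C5. They differ in where the furan ring stands: on the carbon attached to O9, or on the carbon attached to C6.

That leaves us some open questions. How far has each new bond come at its transition state? How high does each transition state lie? How do the charges on the reacting atoms compare? And how do the two products compare in energy? Let us take them one at a time.

At each transition state the reacting atoms form a ring of five atoms. To say how far a bond has come, we need a measure, and we also want charges later: by bond order is meant the Wiberg bond order in the IAO basis, by charge the IAO charge, at B3LYP-D3(BJ)/def2-SVP. We begin with the pairing that puts oxygen on C5. There, C6-C3 stands at 38% of its change in bond order at the transition state of the substituted carbon at oxygen path, and O9-C5 stands at 24% of its change in bond order. Now we swap the alkyne ends. Here, C6-C5 stands at 28% of its change in bond order at the transition state of the substituted carbon at carbon path, and O9-C3 stands at 35% of its change in bond order.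

Next we want heights on the board. For all of them, unless something else is named, an energy here is an electronic energy at ωB97M-V/def2-TZVP on geometries from B3LYP-D3(BJ)/def2-SVP in the gas phase and a barrier is counted from the separated molecules. Both paths start from the same two molecules, and the calculation places their two transition states as follows in one comparison: going from the substituted carbon at oxygen path to the substituted carbon at carbon path lowers the barrier in electronic energy above the separated molecules at ωB97M-V/def2-TZVP//B3LYP-D3(BJ)/def2-SVP in the gas phase by 3.0 kcal/mol, from 14.1 kcal/mol to 11.1 kcal/mol. Setting the two side by side, the substituted carbon at carbon path is favoured over the substituted carbon at oxygen path, of the paths computed.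

Where do these saddle points stand along the way from start to product? In the calculation, the transition state is early in both paths.

Now for the charges, beginning with the ring carbon that gains a carbon partner on either path. Here, the charge on C6 at the transition state of the substituted carbon at oxygen path, 0.12 e, and that at the transition state of the substituted carbon at carbon path, 0.14 e, are about the same. Then the oxygen: the charge on O9 at the transition state of the substituted carbon at oxygen path, -0.43 e, is more negative than that at the transition state of the substituted carbon at carbon path, -0.40 e.

Next come the alkyne carbons, one path at a time. With oxygen going to C5, we read C3 with a charge of -0.25 e at the transition state of the substituted carbon at oxygen path beside C5 with a charge of -0.02 e. With carbon going to C5, we read C5 with a charge of -0.17 e at the transition state of the substituted carbon at carbon path beside C3 with a charge of -0.13 e.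

What about the products themselves? For these, the reaction energy in electronic energy between the separate, relaxed molecules of the two sides at ωB97M-V/def2-TZVP//B3LYP-D3(BJ)/def2-SVP in the gas phase on the substituted carbon at oxygen path, -49.4 kcal/mol, and that on the substituted carbon at carbon path, -49.7 kcal/mol, are about the same.

One more pair of heights goes on the board, from the method that built the geometries. Here, the barrier in electronic energy above the separated molecules at B3LYP-D3(BJ)/def2-SVP in the gas phase on the substituted carbon at oxygen path, 8.9 kcal/mol, is higher than that on the substituted carbon at carbon path, 6.1 kcal/mol.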